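Begin with the ring of five atoms in which the bonds change, and read it off the drawing in front of you: `C/[N+:8]([O-:1])=[CH:6]/c1ccc(Cl)cc1.C/[CH:7]=[CH:2]/C=O>>C[N:8]1[O:1][C@@H:2](C=O)[C@H:7](C)[C@@H:6]1c1ccc(Cl)cc1`. The step drawn here, read from left to right, is a 1,3-dipolar cycloaddition of a nitrone to an alkene.

Where do the ring's atoms come from? You take three from the nitrone, O1, N8 and C6, and two from the other molecule, the alkene carbons C7 and C2. What sits on them? In the nitrone, N8 carries the formal positive charge and a methyl group, O1 carries the formal negative charge, and C6 bears a para-chlorophenyl group and one hydrogen. The other molecule is an unsaturated aldehyde, drawn trans across C7-C2: C7 bears a methyl group and C2 bears the formyl group.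

What is new on the product side? Two bonds form, C6-C7 and O1-C2, and each of them joins one molecule to the other. What is gone? C6-N8 drops to a single bond, C7-C2 drops to a single bond, and the formal charges on N8 and O1 disappear. You now have one neutral molecule, an isoxazolidine, whose ring runs N8, O1, C2, C7, C6. In that ring, C2, C7 and C6 are stereocentres, each with its configuration drawn. Now count the molecules, as you will need the count: two on the left, one on the right.

A reaction energy here is the product side's energy less the reactant side's, taken between the separate, relaxed molecules of the two sides; geometries, harmonic frequencies and energies are all computed at B3LYP-D3(BJ)/def2-SVP in the gas phase; the class is one in which two molecules become one. For this step the calculation gives a reaction energy of -18.3 kcal/mol in electronic energy and of -14.9 kcal/mol with zero-point energy: its correction is +3.4 kcal/mol. Every vibration keeps some energy even at absolute zero, its zero-point energy; where two molecules join, part of their translation and rotation turns into new vibrations, which add to the product side's zero-point energy. Over all 22,029 computed steps in which two molecules become one, whatever their class, none larger than 28 non-hydrogen atoms, the correction has a median of +4.5 kcal/mol, and four in five lie between +3.4 kcal/mol and +5.6 kcal/mol; without a class to go by, the estimate is the electronic reaction energy plus 4.5 kcal/mol, give or take 1.1 kcal/mol. That margin comes from the classes counted, most of them cycloadditions, and holds less often outside them. Narrowed to this class (494 counted steps) the median correction is +4.2 kcal/mol and four in five fall between +3.6 kcal/mol and +4.7 kcal/mol; the step told here stands under that range. On a further step of the class the estimate of the reaction energy with zero-point energy is its electronic reaction energy plus 4.2 kcal/mol, give or take 0.6 kcal/mol, as far as that range reaches from the median; what the margin covers is the correction's spread, not the error of a reaction energy. The coarser rule, worked on this step, gives -13.8 kcal/mol where the calculation has -14.9 kcal/mol: 1.1 kcal/mol apart, inside the coarser rule's margin of 1.1 kcal/mol. The class's rule yields -18.3 kcal/mol plus 4.2 kcal/mol, that is -14.1 kcal/mol, and leaves 0.8 kcal/mol to the computed -14.9 kcal/mol: outside the class's margin of 0.6 kcal/mol; the nearer estimate is the class's.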